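`c1c(Cl)c[c:1]([F:3])[c:5]([cH:9]1)-[n:8]1[c:6](c(Cl)n[cH:4]1)-[c:2]1c(F)ccc[c:11]1F`

The part that moves is the chlorofluorophenyl ring on N8 of the five-membered imidazole ring, which turns about the N8-C5 bond: `c1c(Cl)c[c:1]([F:3])[c:5]([cH:9]1)-[n:8]1[c:6](c(Cl)n[cH:4]1)-[c:2]1c(F)ccc[c:11]1F`. No bond forms or breaks, and start and end carry the same drawing. The central ring bears a chlorine on the carbon beside C6, and C4 lies between N8 and the second ring nitrogen. The difluorophenyl ring on C6 holds its fluorines on C11 and on the other carbon flanking C2. The neural network potential OrbMol v2 yielded both geometries and energies. Next to the axis, C1 bears a fluorine, C9 bears a hydrogen, C6 bears an aryl ring and C4 bears a hydrogen. The step is a biaryl-type turn through the plane. Going through the plane brings C6 past C9 and C4 past C1.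

The forecaster began from the five-membered ring holding N8, reasoning that its wide outer angles kept the neighbouring atoms farther from the moving aryl ring than a six-membered ring would, which alone pointed to a cheap turn. It then weighed the contact on the C4 side, judging the passage of H4 by F3 a mild clash, perhaps softened by a weak attraction between the polarised hydrogen and the fluorine. The main penalty, it reasoned, lay on the C6 side, where the difluorophenyl ring stayed upright against the central ring and pushed H9 toward C2 and the fluorinated carbons beside it, including C11. Bending at N8 and C6 was taken to relieve part of that cost. It considered this flat form the easier one, as the bulky neighbour met hydrogen rather than fluorine. Conjugation between the rings was credited with some help at planarity, while the twisted minimum was thought to give up a favourable face-to-edge contact between the aryl rings. The start was pictured as strongly twisted yet short of perpendicular, with the ortho fluorine and the vicinal aryl ring pushing the rings apart and residual conjugation resisting.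

The potential approximates ωB97M-V in def2-TZVPD. The twist of one ring against the other reads 0° at the top, against about 60° at the outset and about 60° at the finish. At the top the torsion C6-N8-C5-C1 comes to 180°. A second flat form, C6 beside C1, was left out. At the top, where C6 meets C9, C2···H9 is down to 2.24 Å, and on the edge where C4 faces C1, the closest contact at the top is H4···F3 at 2.04 Å. N8-C5 keeps the value 1.42 Å from start to end, while the angle N8-C5-C9 moves from 121° at the outset to 122° at the top and to 121° at the finish. A turn about C6-C2 comes with the motion. Counting starts at the starting minimum, with gas-phase electronic energy. The turn meets a 7.1 kcal/mol barrier. One starting conformer underlies the barrier. End minus start is 0.0 kcal/mol, too little to call one the lower. The guess for the barrier, 8.0 kcal/mol, lay 0.9 kcal/mol too high, and on the twist at the start the forecaster offered 62°, which is about 2° too wide.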